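A first look takes in only the drawing: `CCO[C@H:3](C)[CH2:8][O:1][CH:4]=[O:6]>>CCO[C:3](C)=[CH2:8].[O:1]=[CH:4][OH:6]`. The forecaster thought of a unimolecular thermal step with one concerted transition state. O6 would pull H3 off C3 while C8-O1 would break, and C3-C8 would end as a double bond. All of this should pass through a six-membered ring of O6, C4, O1, C8, C3 and H3.

The step drawn here, read from left to right, is an ester pyrolysis (syn elimination of an acid from a carboxylic or carbonic ester).

What does the drawing itself settle? One molecule stands on the left and two stand on the right, `[CH2:8]=[C:3](C)OCC` and `[O:1]=[CH:4][OH:6]`. C3 carries H3, an ethoxy group and a methyl group, and it is joined to C8. C8 is joined to O1, O1 to C4, and C4 bears the doubly bonded O6. H3-O6 forms, while H3-C3 and C8-O1 break. O1-C4 rises to a double bond and C4-O6 drops to a single bond.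

How high should the barrier be? The forecaster reasoned that the ethoxy oxygen would support the new double bond at C3 and ease the release of H3. It expected the methyl group to help mildly. The forecaster assumed that the primary carbon C8 would get no special help in losing O1. The forecaster judged that the formate would leave slightly more readily than an acetate. It concluded that the ethoxy group and the formate should bring the barrier slightly below that of a plain alkyl acetate.

What should the saddle point look like? The forecaster pictured a roughly synchronous passage. It expected C8-O1 to be clearly stretched and H3 to stand between C3 and O6. The forecaster judged that the transition state would be central, neither clearly reactant-like nor clearly product-like.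

How long are the changing bonds? Start with the bond to O1. The calculation has C8-O1 at 1.44 Å at the reactant end of the path and C8-O1 at 2.04 Å at the transition state. The forecast of 2.05 Å for C8-O1 was 0.01 Å too long, which counts as a hit.

Next comes the hydrogen. On its carbon side the optimised structures have H3-C3 at 1.11 Å at the reactant end of the path and H3-C3 at 1.26 Å at the transition state. On its oxygen side the path shows H3-O6 at 0.99 Å at the product end of the path and H3-O6 at 1.40 Å at the transition state. The forecast of 1.30 Å for H3-O6 was 0.10 Å too short, which counts as a hit. The same structure has an angle H3-C3-C8-O1 of 16° at the transition state.

How far has each bond come at the saddle point? Bond orders are Wiberg bond orders in the IAO basis and charges are IAO charges, at B3LYP-D3(BJ)/def2-SVP. The computed structure has H3-O6 with a bond order of 0.29 at the transition state, H3-C3 with a bond order of 0.51 and C8-O1 with a bond order of 0.36. Elsewhere in the ring stand C3-C8 with a bond order of 1.29, O1-C4 with a bond order of 1.46 and C4-O6 with a bond order of 1.48. The bond order of C8-O1 at the transition state, 0.36, is smaller than that of H3-C3, 0.51. In terms of progress, H3-O6 has made 38% of its change in bond order at the transition state; H3-C3 has made 46% of its change in bond order; C8-O1 has made 60% of its change in bond order. By this measure the passage is less synchronous than the forecaster pictured, with C8-O1 ahead of H3-O6. The three forming and breaking bonds have made 48% of their change in bond order on average. The path has a single stage. The blind forecast that the transition state would be central holds: this is a central transition state.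

What do the charges on the moving hydrogen and on the departing oxygen do? For the hydrogen the calculation places 0.11 e on H3 at the reactant end of the path and 0.27 e on H3 at the transition state. For the oxygen it places -0.34 e on O1 at the reactant end of the path and -0.47 e on O1 at the transition state.

That leaves the energy of the step. Energies are given in electronic energy at M06-2X/def2-TZVP//B3LYP-D3(BJ)/def2-SVP in the gas phase, unless something else is named, and a barrier is counted from the minimum at the reactant end of the path. Between its two ends the step has a 4.0 kcal/mol reaction energy in electronic energy between the minima at the two ends of the path at M06-2X/def2-TZVP//B3LYP-D3(BJ)/def2-SVP in the gas phase.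

What does a surrounding medium do to the climb? Going from the gas phase to the SMD (solvation model based on density) continuum model of toluene at B3LYP-D3(BJ)/def2-SVP, in electronic energy, moves the barrier, counted from the reactant at its lowest located minimum, by 1.0 kcal/mol, which counts as about the same. Going from the gas phase to the SMD (solvation model based on density) continuum model of acetonitrile at B3LYP-D3(BJ)/def2-SVP, in electronic energy, lowers the barrier, counted from the reactant at its lowest located minimum, by 1.9 kcal/mol.

How high is the climb itself? Keeping the structures of the saddle point and of the minima on both sides as B3LYP-D3(BJ)/def2-SVP gave them, the barrier in electronic energy above the minimum at the reactant end of the path in the gas phase is 53.1 kcal/mol at B3LYP-D3(BJ)/def2-SVP, 55.2 kcal/mol at B3LYP-D3(BJ)/6-31G(d), 54.8 kcal/mol at PBE0-D3(BJ)/def2-TZVP, 58.7 kcal/mol at ωB97X-D/def2-SVP and 61.1 kcal/mol at M06-2X/def2-TZVP. The blind forecast of 41.0 kcal/mol for the barrier in electronic energy above the minimum at the reactant end of the path at M06-2X/def2-TZVP//B3LYP-D3(BJ)/def2-SVP in the gas phase was 20.1 kcal/mol too low.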